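All four paths start from the same two molecules, `CS/[CH:6]=[CH:9]/[CH:3]=[CH2:5]` and `FC[CH:7]=[O:2]`, and all four end in a six-membered ring that holds one oxygen. C6 carries the sulfur, C5 is the methylene end of the chain, and C7 and O2 are the carbon and oxygen of the aldehyde group, with the fluoromethyl group on C7. On every path C7-O2, C6-C9 and C3-C5 drop to single bonds and C9-C3 rises to a double bond. What has to be known next is where the fork lies. Two pairings are open. In the ortho pairing, drawn as `CS/[CH:6]=[CH:9]/[CH:3]=[CH2:5].FC[CH:7]=[O:2]>>CS[C@@H:6]1[CH:9]=[CH:3][CH2:5][O:2][C@@H:7]1CF`, C6-C7 and C5-O2 form. In the meta pairing, drawn as `CS/[CH:6]=[CH:9]/[CH:3]=[CH2:5].FC[CH:7]=[O:2]>>CS[C@H:6]1[CH:9]=[CH:3][CH2:5][C@H:7](CF)[O:2]1`, C5-C7 and C6-O2 form. Each pairing goes by two names, endo and exo, and each name has its own product: `CS[C@@H]1C=CCO[C@@H]1CF` for endo ortho, `CS[C@H]1C=CC[C@H](CF)O1` for exo meta, `CS[C@@H]1C=CCO[C@H]1CF` for exo ortho and `CS[C@H]1C=CC[C@@H](CF)O1` for endo meta. At the transition state of each path the reacting atoms form a ring of six atoms. Three questions stay open: how far have the new bonds come, how high is each barrier, and what goes with the barrier?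

Bond progress needs its terms fixed: charges are IAO charges and bond orders are Wiberg bond orders in the IAO basis, at B3LYP-D3(BJ)/def2-SVP. Take the endo ortho path: what distances separate the joining atoms at its transition state? The optimised structure has lengths of 2.07 Å for C6-C7 and 1.93 Å for C5-O2 at the transition state of the endo ortho path, and at the transition state of the endo ortho path, C6-C7 and C5-O2 are about equally far along. The exo meta path joins other atoms, and its distances have to be read on their own. The calculation finds lengths of 1.92 Å for C5-C7 and 2.26 Å for C6-O2 at the transition state of the exo meta path, and at the transition state of the exo meta path, C6-O2 is less advanced than C5-C7. What of the exo ortho path, with the bonds of the endo ortho one? Its transition state has lengths of 2.14 Å for C6-C7 and 1.95 Å for C5-O2 at the transition state of the exo ortho path, and at the transition state of the exo ortho path, C6-C7 and C5-O2 are about equally far along. That leaves the endo meta path. Here the computed structure shows lengths of 1.91 Å for C5-C7 and 2.27 Å for C6-O2 at the transition state of the endo meta path, and at the transition state of the endo meta path, C6-O2 is less advanced than C5-C7.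

How high does each transition state lie? For the energies, energies are given in electronic energy at ωB97M-V/def2-TZVP//B3LYP-D3(BJ)/def2-SVP in the gas phase and a barrier is counted from the separated molecules, unless something else is named. The calculation sets the four paths out in rising order of the barrier in electronic energy above the separated molecules at ωB97M-V/def2-TZVP//B3LYP-D3(BJ)/def2-SVP in the gas phase: the endo meta path, 16.8 kcal/mol; the exo meta path, 18.6 kcal/mol; the endo ortho path, 24.1 kcal/mol, and the exo ortho path, 25.0 kcal/mol, about the same. Between the two meta paths, what is the verdict? The endo meta path is favoured over the exo meta path, of the paths computed. How wide is that gap? The barrier in electronic energy above the separated molecules at ωB97M-V/def2-TZVP//B3LYP-D3(BJ)/def2-SVP in the gas phase of the exo meta path lies 1.8 kcal/mol above that of the endo meta path. And the ortho paths? The barrier in electronic energy above the separated molecules at ωB97M-V/def2-TZVP//B3LYP-D3(BJ)/def2-SVP in the gas phase of the endo ortho path lies 7.3 kcal/mol above that of the endo meta path. Likewise, the barrier in electronic energy above the separated molecules at ωB97M-V/def2-TZVP//B3LYP-D3(BJ)/def2-SVP in the gas phase of the exo ortho path lies 8.2 kcal/mol above that of the endo meta path.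

Where on the path does each transition state stand? The transition state of the endo ortho path is central, and the transition state of the exo ortho path is central. On the meta side, the transition state of the exo meta path is early, and the transition state of the endo meta path is early. Do the charges at the reacting atoms differ between the paths? In rising order of the charge on C7 at the transition state: the endo ortho path, 0.13 e, and the exo ortho path, 0.13 e, about the same; the endo meta path, 0.16 e, and the exo meta path, 0.16 e, about the same. Does the charge on C7 go along with the barrier here? Among the four paths, in every pair that differs in both, the lower barrier in electronic energy above the separated molecules at ωB97M-V/def2-TZVP//B3LYP-D3(BJ)/def2-SVP in the gas phase goes with the more positive charge on C7 at the transition state; in one further pair the barrier differs though that charge does not. Now O2. The ortho paths show a charge of -0.43 e on O2 at the transition state of the endo ortho path and a charge of -0.41 e on O2 at the transition state of the exo ortho path. The meta paths show a charge of -0.51 e on O2 at the transition state of the exo meta path and a charge of -0.52 e on O2 at the transition state of the endo meta path. Does the charge on O2 go along with the barrier here? Among the four paths, in every pair that differs in both, the lower barrier in electronic energy above the separated molecules at ωB97M-V/def2-TZVP//B3LYP-D3(BJ)/def2-SVP in the gas phase goes with the more negative charge on O2 at the transition state; in one further pair the barrier differs though that charge does not. Now the reaction energies. In rising order of the reaction energy in electronic energy between the separate, relaxed molecules of the two sides at ωB97M-V/def2-TZVP//B3LYP-D3(BJ)/def2-SVP in the gas phase: the exo meta path, -32.3 kcal/mol; the endo meta path, -30.2 kcal/mol; the exo ortho path, -28.3 kcal/mol, and the endo ortho path, -28.0 kcal/mol, about the same. Does the reaction energy go along with the barrier here? Among the four paths, in four of the five pairs that differ in both, the lower barrier in electronic energy above the separated molecules at ωB97M-V/def2-TZVP//B3LYP-D3(BJ)/def2-SVP in the gas phase goes with the lower reaction energy between the separate, relaxed molecules of the two sides, in the other one with the higher.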